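`FC(F)(F)[C:3](/[CH:11]=[CH:5]\[CH:6]=[CH:7]/[CH:10]=[CH2:9])=[CH2:8]`

Bonds to make and break. C9-C8 has to form, joining the two methylene ends of the chain in `FC(F)(F)[C:3](/[CH:11]=[CH:5]\[CH:6]=[CH:7]/[CH:10]=[CH2:9])=[CH2:8]>>FC(F)(F)/[C:3]1=[CH:11]/[CH:5]=[CH:6]\[CH:7]=[CH:10]/[CH2:9][CH2:8]1`. No bond breaks as drawn. The double bonds do have to move, though. Going along the chain, each of C3-C8, C5-C11, C7-C6 and C9-C10 drops to a single bond, and each of C11-C3, C6-C5 and C10-C7 rises to a double bond. The chain holds eight carbons and four double bonds; the product `FC(F)(F)/[C:3]1=[CH:11]/[CH:5]=[CH:6]\[CH:7]=[CH:10]/[CH2:9][CH2:8]1` is a ring of eight carbons with three double bonds. The trifluoromethyl group stands on C3, which is bonded to C8, one of the two closing atoms. C10, the matching neighbour of C9, carries a hydrogen.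

As drawn, from left to right, this step is an 8 pi electrocyclic ring closure of an octatetraene. The barrier is counted from the lowest conformer of the tetraene; the reactant end of the computed path is a coiled form of the chain that lies above that conformer, so a height counted from that end is smaller and is not the barrier of the reaction.

Questions to keep open. How far apart are C9 and C8 at the saddle point, and how much of the new bond exists there? Where does that place the transition state between the two ends of the path? What do the double and single bonds of the chain look like at that point? Does the charge differ between the two closing carbons, one of them beside the carbon with the group and one of them away from it? How high is the barrier, does a continuum medium shift it, and where does the step end?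

The optimised saddle point has C9-C8 measuring 2.36 Å at the transition state, and the finished ring has C9-C8 measuring 1.53 Å at the product end of the path. Bond orders are Wiberg bond orders in the IAO basis and charges are IAO charges, at B3LYP-D3(BJ)/def2-SVP. The new bond stands at a bond order of 0.28 for C9-C8 at the transition state, and C9-C8 has covered 23% of the way to its product bond order. This is an early transition state.

Along the chain, the terminal bonds show a bond order of 1.54 for C3-C8 at the transition state and a bond order of 1.58 for C9-C10. Those drawn single in the tetraene show a bond order of 1.31 for C10-C7, a bond order of 1.32 for C6-C5 and a bond order of 1.27 for C11-C3.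

Now the closing carbons. The calculation has -0.24 e on C8 at the reactant end of the path and -0.24 e on C8 at the transition state. The opposite end carries -0.25 e on C9 at the reactant end of the path and -0.24 e on C9 at the transition state.

Now the height. Energies are given in electronic energy at ωB97M-V/def2-TZVP//B3LYP-D3(BJ)/def2-SVP in the gas phase and a barrier is counted from the reactant at its lowest located minimum, unless something else is named. The climb to the saddle point comes out as a 10.6 kcal/mol barrier at ωB97M-V/def2-TZVP//B3LYP-D3(BJ)/def2-SVP in the gas phase, in electronic energy, above the reactant at its lowest located minimum. Does a continuum medium shift it? The barrier, counted from the reactant at its lowest located minimum, moves by 0.0 kcal/mol on the way from the gas phase into the SMD (solvation model based on density) continuum model of acetonitrile, at B3LYP-D3(BJ)/def2-SVP, in electronic energy: the two values count as about the same. The step closes with a reaction energy of -20.9 kcal/mol at ωB97M-V/def2-TZVP//B3LYP-D3(BJ)/def2-SVP in the gas phase, in electronic energy, between the reactant and the product, each at its lowest located minimum.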